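The forecaster could see the structures, the bonds that change, the level and the medium. It could see no number of the calculation. I start where it started, with the drawing. The step is `[CH:6]#[N+:1][S-:8].O=C(Oc1ccccc1)[CH:2]=[CH2:4]>>O=C(Oc1ccccc1)[C@@H:2]1[S:8][N:1]=[CH:6][CH2:4]1`. The step drawn here, read from left to right, is a 1,3-dipolar cycloaddition of a nitrile sulfide to an alkene. Partner A is `[CH:6]#[N+:1][S-:8]`, which bears N1, C6 and S8, and partner B is `[CH2:4]=[CH:2]C(=O)Oc1ccccc1`, which bears C2 and C4.

I read the atoms off one by one. In partner A, N1 is bonded to C6 and to S8. C6 carries one hydrogen. In partner B, C2 carries the ester group and C4 is the methylene end of the double bond. Now the changes. C6-C4 forms. S8-C2 forms. C6-N1 drops to a double bond. C4-C2 drops to a single bond. The product holds a five-membered ring.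

Now the forecaster's reasoning, step by step. The forecaster reasoned that nitrile sulfides would be unstable, high-energy dipoles. It reasoned that their addition to an activated alkene should be strongly exothermic. The forecaster concluded that such a push would put the transition state on the reactant side, as an early one. The forecaster inferred the height of the barrier from the same argument. The forecaster thought that the ester group would make C4 the more electron-poor end of the alkene. It expected C6 to pair with that unsubstituted end in the better-developed interaction. The forecaster expected C6-C4 to be the shorter contact at the transition state. The forecaster expected S8-C2 to stay clearly longer, with a soft and diffuse sulfur reaching for the carbon that bears the ester group.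

I leave the expectations there and turn to the calculation. The level is ωB97M-V/def2-TZVP//B3LYP-D3(BJ)/def2-SVP in the gas phase and the energies are given in electronic energy, unless something else is named; a barrier is counted from the separated molecules. I take the whole step to begin with. Across it I have a reaction energy in electronic energy between the separate, relaxed molecules of the two sides at ωB97M-V/def2-TZVP//B3LYP-D3(BJ)/def2-SVP in the gas phase that comes to -54.6 kcal/mol. Now the climb. The calculation puts the step at a 4.2 kcal/mol barrier in electronic energy above the separated molecules at ωB97M-V/def2-TZVP//B3LYP-D3(BJ)/def2-SVP in the gas phase. The blind forecast of 11.0 kcal/mol for the barrier in electronic energy above the separated molecules at ωB97M-V/def2-TZVP//B3LYP-D3(BJ)/def2-SVP in the gas phase lies 6.8 kcal/mol over the calculated value. The path runs in one stage.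

Next I ask what each partner pays to reach the saddle point. The electronic distortion energy of partner A at B3LYP-D3(BJ)/def2-SVP in the gas phase, 10.1 kcal/mol, is larger than that of partner B, 2.9 kcal/mol. What do the partners do to each other there? The answer comes as an electronic interaction energy of -13.0 kcal/mol between the two distorted partners at the transition state at B3LYP-D3(BJ)/def2-SVP in the gas phase. Which orbital pair lies nearer? The gap from the HOMO of partner B to the LUMO of partner A at B3LYP-D3(BJ)/def2-SVP, 6.0 eV, is larger than the gap from the HOMO of partner A to the LUMO of partner B at B3LYP-D3(BJ)/def2-SVP, 4.5 eV.

Charge comes next, and bond orders with it. The bond orders are of Wiberg's kind, in the IAO basis and the charges are IAO charges, at B3LYP-D3(BJ)/def2-SVP. Does charge cross between the partners? Partner A has given up 0.07 e of charge at the transition state, and partner B has taken up 0.07 e of charge at the transition state.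

Now the two contacts, one at a time. I begin with the carbon-carbon contact. The optimised structure has a C6-C4 distance of 2.24 Å at the transition state. The forecast of 2.20 Å for C6-C4 is 0.04 Å shorter than the calculated value and counts as a hit. Then the contact to sulfur. Here the same structure has an S8-C2 distance of 2.88 Å. The forecast of 2.55 Å for S8-C2 is 0.33 Å shorter than the calculated value. For scale I turn to the finished ring. It has a C6-C4 distance of 1.51 Å at the product end of the path and an S8-C2 distance of 1.88 Å.

I go back to the saddle point and count bond order. The two new contacts carry a C6-C4 bond order of 0.28 at the transition state and an S8-C2 bond order of 0.18. The two old bonds stand at a C6-N1 bond order of 2.24 and a C4-C2 bond order of 1.64. C6-C4 has made 27% of its change in bond order, and S8-C2 has made 20% of its change in bond order. On average the two forming bonds stand at 24% of their change in bond order. That brings me to the look of the transition state. The blind forecast that the transition state would be early holds: the transition state is early.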